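`N#CC/[CH:6]=[CH:8]\[CH2:2][O:1][CH:5]=[CH2:9]>>N#CC[C@@H:6]([CH2:9][CH:5]=[O:1])[CH:8]=[CH2:2]`

`FC(F)(F)O/[CH:6]=[CH:8]\[CH2:2][O:1][CH:5]=[CH2:9]>>FC(F)(F)O[C@@H:6]([CH2:9][CH:5]=[O:1])[CH:8]=[CH2:2]`

Taken from left to right as drawn, the one reaction is a Claisen-type [3,3]-sigmatropic rearrangement of an allyl vinyl or allyl aryl ether, sulfide or amine and so is the other.

The two structures differ in one group on C6: the cyanomethyl member carries a cyanomethyl group there, the trifluoromethoxy member a trifluoromethoxy group. On the left-hand side of each reaction stands an open-chain ether: O1 links the vinyl unit of C5 and C9 to C2, and C2 is joined to C8, which is double-bonded to C6. On the right-hand side of each stands an open-chain aldehyde with a terminal vinyl unit, C8 double-bonded to C2; C6 is joined to C8, C9 and the varied group, and C9 is joined to the aldehyde carbon C5. The right-hand side has the new bond C9-C6, and O1-C2 is gone. C5-O1 rises to a double bond and C2-C8 rises to a double bond, while C9-C5 drops to a single bond and C8-C6 drops to a single bond. On both sides the varied group sits on C6, an atom whose bonds change: the cyanomethyl group is attached through its methylene carbon, which bears the cyano group, and the trifluoromethoxy group through its oxygen, which bears the trifluoromethyl group.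

Lower means more negative or less positive, and a lower member is named only where the two differ by more than 1.0 kcal/mol; both reaction energies are defined alike: the difference between the reactant and the product, each at its lowest located minimum, with the left-hand side subtracted; what is compared throughout is the electronic reaction energy at B3LYP-D3(BJ)/def2-SVP; structures are not part of the comparison: reactants and products are the gas-phase ones in both media. In the gas phase the cyanomethyl member shows a reaction energy of -19.4 kcal/mol, the trifluoromethoxy member one of -16.5 kcal/mol; the cyanomethyl member's reaction energy is the lower of the two, by 2.9 kcal/mol. The cyanomethyl member's reaction energy in a conductor-like polarizable continuum model of acetonitrile amounts to -19.9 kcal/mol, the trifluoromethoxy member's to -18.1 kcal/mol; the two differ by 1.8 kcal/mol, with the cyanomethyl member the lower. Run the trifluoromethoxy member's reaction forwards and the cyanomethyl member's backwards, on paper: the energy of that exchange is the trifluoromethoxy member's reaction energy less the cyanomethyl member's. The step from the gas phase to the conductor-like model of acetonitrile changes the reaction energy of the cyanomethyl member by -0.5 kcal/mol and that of the trifluoromethoxy member by -1.6 kcal/mol; the difference between the two changes by 1.1 kcal/mol, from +2.9 kcal/mol to +1.8 kcal/mol. For 1,477 pairs from 1,515 reactions of the class, signs aside, the median is 1.1 kcal/mol for a reaction energy's shift and 0.5 kcal/mol for a difference's change, and 1.1 kcal/mol bounds the change in eight pairs out of ten; ranking is possible in the gas phase for 1,083 pairs: in the conductor-like model of acetonitrile the ranking comes out the same in 952, opposite in none, too close to call in 131; this pair is part of that count. If a further pair from the class is to be judged, take the difference as it stands in the gas phase and use that value in the conductor-like model of acetonitrile: eight pairs out of ten stay within 1.1 kcal/mol; the lower member stays the lower in 952 of 1,083 pairs that can be ranked; for a single reaction energy the median shift is 1.1 kcal/mol, two times the difference's 0.5 kcal/mol or more; the 1.1 kcal/mol reflects how the differences scatter, not how accurate the continuum model is. This pair's own difference changes by 1.1 kcal/mol between the two settings, within the rule's 1.1 kcal/mol; the ranking is the same both times: the cyanomethyl member lies lower in the gas phase and in the conductor-like model of acetonitrile.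

How often such an estimate holds was counted on some computed cases of the class; for further cases it may hold less often.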